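Here is the problem for today: `[H]/[N:2]=[CH:1]/C.C[CH:8]1O[CH:7]1[OH:5]>>C[CH:1]([NH2:2])[CH:8](C)O[CH:7]=[O:5]`. An imine and a hydroxy-substituted epoxide give one open-chain product that bears an amino group and a formate ester group. How high is the barrier, and which of the two new bonds, H5-N2 or C8-C1, is further along at the transition state? The RGD1 data set reports no path followed from this saddle point at a DFT level; it assigned the saddle point to this reaction with a trained classifier. The saddle point and the energies are the set's: electronic energies at B3LYP-D3/TZVP in the gas phase, each side as the set optimised it, each molecule on its own. Ours, at B3LYP-D3(BJ)/def2-SVP on the set's geometries, are the bond orders (Wiberg, IAO basis) and the IAO charges.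

Now the solution, and you begin with the drawn structures. In the reactants, H5 sits on O5, O5 sits on C7, and C7 is bonded to C8 inside a three-membered ring. In the imine, N2 is doubly bonded to C1. Compare that with the product. C8-C1 forms and H5-N2 forms. C7-C8 breaks and O5-H5 breaks. C7-O5 rises to a double bond, and C1-N2 drops to a single bond. Count the reacting atoms: H5, N2, C1, C8, C7, O5. They form a ring of six atoms at the transition state.

What do you have to decide next? How far has each bond come at the saddle point? Take the hydrogen transfer: O5-H5 has made 88% of its change in bond order at the transition state, and H5-N2 has made 85% of its change in bond order. And the carbon skeleton? There C8-C1 has made 21% of its change in bond order, while C7-C8 has made 35% of its change in bond order. For the two new bonds side by side, H5-N2 is further along than C8-C1 at the transition state. How evenly do the four bonds change? The computed measure is a synchronicity of 0.66 at the transition state.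

How high is the climb? The calculation finds a barrier of 27.3 kcal/mol above the separate reactants. What does the product side look like in energy? You get a reaction energy of -49.1 kcal/mol. For the way back the computed figure is a 76.4 kcal/mol reverse barrier above the product.

The answer: a barrier of 27.3 kcal/mol above the separate reactants at B3LYP-D3/TZVP; H5-N2 further along than C8-C1 at the transition state.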